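One bond has to be made in `CC(=O)c1ccc([C:1]#[N+:5][CH-:3][C:6](C(F)(F)F)=[CH2:8])cc1>>CC(=O)c1ccc([C:1]2=[N:5][CH:3]=[C:6](C(F)(F)F)[CH2:8]2)cc1`, namely C1-C8, and none has to be broken. As drawn, from left to right, this step is a 1,5-electrocyclisation of a C-vinyl nitrile ylide. C1 carries the aryl ring with its acetyl group, C3 bears one hydrogen, C6 carries the trifluoromethyl group, and C8 is the methylene end of the chain. The formal charges stand on N5, positive, and C3, negative, and the product as drawn has neither. The rest of the chain is redrawn as well: C1-N5 is triple on the left and double on the right, C6-C8 drops to a single bond, and C3-C6 rises to a double bond. The product holds a new five-membered ring, in which C8 lies between C1 and C6 and N5 is joined to C1 and C3.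

The structures leave several questions open. How close have C1 and C8 come at the transition state? How far have the bonds of the chain moved by then? The optimised structures have a C1-C8 distance of 2.45 Å at the transition state and a C1-C8 distance of 1.51 Å at the product end of the path. The charges are IAO charges and the bond orders are of Wiberg's kind, in the IAO basis, at B3LYP-D3(BJ)/def2-SVP. C1-C8 has made 25% of its change in bond order at the transition state, with a C1-C8 bond order of 0.32. At N5 the same structure shows a C1-N5 bond order of 1.88 and a C3-N5 bond order of 1.40. Around C6 it shows a C6-C8 bond order of 1.54 and a C3-C6 bond order of 1.31. The transition state is early, and the path has a single stage.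

Does either end of the new bond change its charge on the way to this point? The calculation places a charge of -0.02 e on C1 at the reactant end of the path and a charge of 0.05 e on C1 at the transition state. For the methylene end it places a charge of -0.29 e on C8 at the reactant end of the path and a charge of -0.32 e on C8 at the transition state.

How high is the climb, and where does the step end? Here the level is ωB97M-V/def2-TZVP//B3LYP-D3(BJ)/def2-SVP in the gas phase, energies are told in electronic energy and a barrier is measured from the minimum at the reactant end of the path, save where something else is named. The calculation gives a barrier that comes to 9.6 kcal/mol above the minimum at the reactant end of the path, in electronic energy at ωB97M-V/def2-TZVP//B3LYP-D3(BJ)/def2-SVP in the gas phase. For the whole step it finds a reaction energy of -52.7 kcal/mol between the minima at the two ends of the path, in electronic energy at ωB97M-V/def2-TZVP//B3LYP-D3(BJ)/def2-SVP in the gas phase.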